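Ring opening, one group swapped. Both reactants as drawn are four-membered rings holding one double bond: `CC(C)(C)O[C@H]1C=CC1` for the tert-butoxy member and `Fc1c(F)c(F)c([C@@H]2C=CC2)c(F)c1F` for the pentafluorophenyl member. The labelled step for the tert-butoxy member is `CC(C)(C)O[C@H:6]1[CH:4]=[CH:7][CH2:1]1>>CC(C)(C)O/[CH:6]=[CH:4]/[CH:7]=[CH2:1]`, and the pentafluorophenyl member carries the same labels. Reading them off: C6 bears the varied group and one hydrogen, C1 is the methylene end, and C4 and C7 are the two alkene carbons between them. In the tert-butoxy member an oxygen is bonded to C6; in the pentafluorophenyl member a carbon of the fluorinated aryl ring is. So the change sits right on an atom that loses a bond. C6-C1 breaks. C6-C4 rises to a double bond, C7-C1 rises to a double bond, and C4-C7 drops to a single bond. Both products are open-chain dienes with the group on the end carbon C6.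

Now the forecast, made from the structures alone. In the forecaster's view the oxygen lone pair of the tert-butoxy group would feed into the empty character developing at C6. The pentafluorophenyl group should give weaker help, with some conjugation partly offset by the inductive pull of five fluorines. The forecaster concluded that the tert-butoxy member would have the lower barrier and that the gap between the two would be a clear one.

What follows is electronic energy at ωB97M-V/def2-TZVP on geometries from B3LYP-D3(BJ)/def2-SVP in the gas phase wherever nothing else is named, with each barrier counted from the reactant at its lowest located minimum. On the order of the two members, the blind forecast that the tert-butoxy member would have the lower barrier holds: the barrier in electronic energy above the reactant at its lowest located minimum at ωB97M-V/def2-TZVP//B3LYP-D3(BJ)/def2-SVP in the gas phase for the pentafluorophenyl member, 32.1 kcal/mol, is higher than that for the tert-butoxy member, 26.5 kcal/mol. The blind forecast of 6.0 kcal/mol for the gap by which the tert-butoxy member would lie below the other, both barriers taken in electronic energy above the reactant at its lowest located minimum at ωB97M-V/def2-TZVP//B3LYP-D3(BJ)/def2-SVP in the gas phase, came out 0.4 kcal/mol too large, which counts as a hit. From one member to the other, the barrier in electronic energy above the reactant at its lowest located minimum at ωB97M-V/def2-TZVP//B3LYP-D3(BJ)/def2-SVP in the gas phase of the pentafluorophenyl member lies 5.6 kcal/mol above that of the tert-butoxy member. Beside it goes a second pair: the barrier in electronic energy above the reactant at its lowest located minimum at B3LYP-D3(BJ)/def2-SVP in the gas phase for the pentafluorophenyl member, 28.2 kcal/mol, is higher than that for the tert-butoxy member, 23.4 kcal/mol.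

Now the transition states, one reacting atom at a time. By bond order is meant the Wiberg bond order in the IAO basis, by charge the IAO charge, at B3LYP-D3(BJ)/def2-SVP. The transition state is central in both members. Start at the atom that carries the varied group: the charge on C6 at the transition state of the pentafluorophenyl member, -0.13 e, is more negative than that at the transition state of the tert-butoxy member, 0.10 e. The other end of the breaking bond is the methylene carbon: the charge on C1 at the transition state of the pentafluorophenyl member, -0.25 e, is more positive than that at the transition state of the tert-butoxy member, -0.33 e. Past the saddle point the step ends in the dienes: the reaction energy in electronic energy between the separate, relaxed molecules of the two sides at ωB97M-V/def2-TZVP//B3LYP-D3(BJ)/def2-SVP in the gas phase for the tert-butoxy member, -12.4 kcal/mol, and that for the pentafluorophenyl member, -11.7 kcal/mol, are about the same.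

Which of these quantities goes with the barrier in this pair?

In this pair the lower barrier in electronic energy above the reactant at its lowest located minimum at ωB97M-V/def2-TZVP//B3LYP-D3(BJ)/def2-SVP in the gas phase goes with the more negative charge on C1 at the transition state.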